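Look at the bonds that have to be made and broken in `C/[C:2](CC#N)=[S+:9]\[O-:4].FC(F)(F)[C:8]#[CH:7]>>C[C@@:2]1(CC#N)[S:9][O:4][C:8](C(F)(F)F)=[CH:7]1`. Two bonds form: C2-C7 and O4-C8. C2-S9 drops to a single bond, and C7-C8 drops to a double bond. Nothing breaks outright: whatever is joined on the left of the arrow stays joined on the right.

What do the two partners bring? On the left, `C/[C:2](CC#N)=[S+:9]\[O-:4]` has a carbon, C2, doubly bonded to a sulfur, S9, and S9 carries a singly bonded oxygen, O4. The drawing puts a formal positive charge on S9 and a formal negative charge on O4. C2 also carries a methyl group and a cyanomethyl group. The other partner, `[CH:7]#[C:8]C(F)(F)F`, is a terminal alkyne: C7 bears the hydrogen, C8 bears the trifluoromethyl group, and the triple bond joins the two.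

Which end of the triple bond goes where? Read it off the product, `C[C@@:2]1(CC#N)[S:9][O:4][C:8](C(F)(F)F)=[CH:7]1`. C7, the carbon with the hydrogen, is joined to C2, and C8, the carbon with the trifluoromethyl group, is joined to O4. The product ring has five members, in the order C2, S9, O4, C8, C7, and its one double bond is C7-C8. You can also see what has become of C2: it has four different neighbours, the methyl group, the cyanomethyl group, S9 and C7, and it is drawn as a stereocentre. The formal charges on S9 and O4 are gone from the drawing on the right.

All of this is one step, and at its saddle point the reacting atoms form a ring of five atoms. So how high is the pass?

Energies are electronic, at B3LYP-D3(BJ)/def2-SVP; the barrier is counted from the complex of the two partners; each number in a solvent rests on single points at the gas-phase geometries and is set against the gas phase; 0.5 kcal/mol or less counts as about the same. The calculation finds a barrier of 19.2 kcal/mol in the gas phase. In the conductor-like model acetonitrile raises the barrier by 0.5 kcal/mol and toluene raises it by 0.3 kcal/mol: both count as about the same as in the gas phase. In SMD acetonitrile leaves the barrier unchanged to the tenth of a kcal/mol and toluene leaves it unchanged to the tenth of a kcal/mol: both count as about the same as in the gas phase. The conductor-like model and SMD lie within 0.5 kcal/mol of each other in the barrier, for each solvent. The charges are IAO charges. The labelled atoms are C2, S9 and O4 of the sulfur partner and C7 and C8 of the alkyne: C2-C7 and O4-C8 form, C2-S9 drops to a single bond, C7-C8 drops to a double bond, and S9-O4 is drawn as a single line on both sides of the arrow. Signs aside, the labelled atoms bear 0.40 e less charge at the transition state than at the reactant end of the path. Of every 100 steps computed alike whose labelled atoms bear over 0.10 e less charge, signs aside, at the transition state, acetonitrile in the conductor-like model lowers the barrier in 31, leaves it about the same in 38 and raises it in 31: this step is one of the 38 with about the same barrier; in SMD acetonitrile leaves this step's barrier about the same. Oxidised sulfur needs a larger basis than def2-SVP. On the same geometries the more reliable ωB97M-V/def2-TZVP gives this step a gas-phase barrier of 26.2 kcal/mol.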